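Notes to self on the pair `C[C:1](=[C:3](C)C)[N:4](N)[CH3:2]>>C/[C:1]([C:3](C)(C)[CH3:2])=[N:4]\N` and `C[C:3](C)=[C:1](N)[N:4](N)[CH3:2]>>C[C:3](C)(/[C:1](N)=[N:4]/N)[CH3:2]`. Read the drawings before anything else. In both reactants N4 carries the migrating methyl carbon C2 and an amino group, and N4 is bonded to C1. C1 is double-bonded to C3, and C3 carries two methyl groups. Between reactant and product, C2-N4 breaks and C2-C3 forms. C1-C3 drops to a single bond and N4-C1 rises to a double bond. The reacting atoms form a ring of four atoms at the transition state.

The one change sits on C1: a methyl group in `C[C:3](C)=[C:1](C)[N:4]([CH3:2])N`, an amino group in `C[C:3](C)=[C:1](N)[N:4]([CH3:2])N`. C1 itself takes part in neither the forming nor the breaking bond. It is the atom between C3 and N4, and both bonds that change their order meet at it.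

What would one expect from the structures alone? The forecaster pictured the migrating methyl as partly cationic at the saddle point, and it thought that the C1, C3 and N4 unit would hold the surplus electron density. The forecaster reasoned that an amino group on C1 would make C3 a better partner for the incoming methyl. It also expected the amino nitrogen to help spread the charge of that unit (mistakenly, since a π donor on the middle carbon cannot delocalise the unit's negative charge), and it thought that the new double bond at C1 would gain from an amidine-type arrangement. A methyl group on C1 was expected to do little for the charge. The forecaster therefore expected the amino member to have the lower barrier, by a moderate margin.

Convention for the energies: what follows is electronic energy at B3LYP-D3/TZVP in the gas phase wherever nothing else is named, with each barrier counted from the reactant as the data set optimised it on its own. The energies are the RGD1 data set's own, at B3LYP-D3/TZVP; the set assigned each saddle point to its reaction with a trained classifier and reports no path followed from any of them at a DFT level; bond orders and charges are ours, at B3LYP-D3(BJ)/def2-SVP on the data set's geometries. On which member comes out below: the blind forecast that the amino member would have the lower barrier holds: the barrier in electronic energy at B3LYP-D3/TZVP in the gas phase (above the reactant as the data set optimised it on its own) for the amino member, 67.6 kcal/mol, is lower than that for the methyl member, 71.6 kcal/mol. For the size of the difference, the blind forecast of 4.0 kcal/mol for the gap by which the amino member would lie below the other, both barriers taken in electronic energy at B3LYP-D3/TZVP in the gas phase (above the reactant as the data set optimised it on its own), came out exactly right, which counts as a hit.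

As one line to remember for the pair, the barrier in electronic energy at B3LYP-D3/TZVP in the gas phase (above the reactant as the data set optimised it on its own) of the amino member lies 4.0 kcal/mol below that of the methyl member.

Now the two saddle points, one bond at a time. N4 is bonded to C1, the substituted atom, and C2-N4 is the bond to ask about at this point: C2-N4 at the transition state of the amino member, 2.05 Å, is shorter than that bond at the transition state of the methyl member, 2.09 Å. The other contact of C2 is the new bond to C3. The optimised structure of the methyl member has a C2-C3 distance of 2.45 Å at the transition state of the methyl member. The amino member shows a C2-C3 distance of 2.42 Å at the transition state of the amino member.

Lengths are one thing, bond orders another, and the bond orders are of Wiberg's kind, in the IAO basis, at B3LYP-D3(BJ)/def2-SVP on the data set's geometries. By that yardstick the two members are about the same in the share of its change in bond order that C2-C3 has made and the share of its change in bond order that C2-N4 has made, all at the transition state. On where the saddle point stands between the two sides, the transition state is central in both members.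

That leaves the product side, where the amino group sits on the carbon of the new double bond between N4 and C1: the reaction energy in electronic energy at B3LYP-D3/TZVP in the gas phase (between the molecules of the two sides, each as the data set optimised it on its own) for the methyl member, -18.9 kcal/mol, is higher than that for the amino member, -22.3 kcal/mol.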